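Student: when someone quotes the barrier for methyl azide adding to this enal, which number do they mean?

Look at the two molecules as drawn. The azide `C[N:6]=[N+:2]=[N-:3]` carries a methyl group on N6, while N3 at the other end bears no substituent. The enal `C[C:8](C)=[CH:5]C=O` has two methyl groups on C8 and the aldehyde group on C5. In the product `C[N:6]1[N:2]=[N:3][C@H:5](C=O)[C:8]1(C)C` the new bonds are N6-C8 and N3-C5, and C8-C5 and N6-N2 drop to single bonds. The product ring has five members, with a quaternary carbon next to the methylated nitrogen.

A forecaster who saw only these structures reasoned that the unsubstituted end of the azide pairs with the carbon made electron-poor by the carbonyl group, which should ease the addition, but it mistook C5 for the electron-poor carbon, which in this enal is C8. It also expected the methyl groups on C8 and on N6 to get in each other's way and cancel a part of that help. For the reaction energy, the forecaster reasoned that trading two pi bonds for two sigma bonds should release energy. It thought that the quaternary carbon beside the methylated nitrogen and the lost conjugation of the aldehyde would trim that release.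

Now a convention is needed: unless something else is named, an energy here is an electronic energy at ωB97M-V/def2-TZVP on geometries from B3LYP-D3(BJ)/def2-SVP in the gas phase, and a barrier is counted from the separated molecules. For this saddle point the calculation gives a 17.5 kcal/mol barrier in electronic energy above the separated molecules at ωB97M-V/def2-TZVP//B3LYP-D3(BJ)/def2-SVP in the gas phase. On the climb: the blind forecast of 18.0 kcal/mol for the barrier in electronic energy above the separated molecules at ωB97M-V/def2-TZVP//B3LYP-D3(BJ)/def2-SVP in the gas phase was 0.5 kcal/mol too high, which counts as a hit. The blind forecast of -22.0 kcal/mol for the reaction energy in electronic energy between the separate, relaxed molecules of the two sides at ωB97M-V/def2-TZVP//B3LYP-D3(BJ)/def2-SVP in the gas phase was 6.4 kcal/mol too high.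

That is one answer to your question, and the same saddle point has several. Start with the kind of energy. With vibrations in their ground state counted, one finds an 18.8 kcal/mol barrier in electronic energy with zero-point energy above the separated molecules at ωB97M-V/def2-TZVP//B3LYP-D3(BJ)/def2-SVP in the gas phase. The thermal terms then lead to an 18.0 kcal/mol barrier in enthalpy above the separated molecules at ωB97M-V/def2-TZVP//B3LYP-D3(BJ)/def2-SVP in the gas phase. The step that changes the number is the next one, where the result is a 32.0 kcal/mol barrier in free energy (harmonic, 1 atm) above the separated molecules at ωB97M-V/def2-TZVP//B3LYP-D3(BJ)/def2-SVP in the gas phase. As a shift, going from electronic energy to free energy (harmonic, 1 atm) at B3LYP-D3(BJ)/def2-SVP in the gas phase raises the barrier, counted from the separated molecules, by 14.5 kcal/mol.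

Soft vibrations can be handled differently. In the treatment after Grimme, each vibration's entropy lies between that of a harmonic oscillator and that of a free rotor, closer to the rotor the softer the vibration is, while zero-point energy and enthalpy stay harmonic. Applied to this addition, it yields a 32.2 kcal/mol barrier in free energy (low modes after Grimme, 1 atm) above the separated molecules at ωB97M-V/def2-TZVP//B3LYP-D3(BJ)/def2-SVP in the gas phase. Changing the standard state as well leaves a 30.3 kcal/mol barrier in free energy (low modes after Grimme, 1 M) above the separated molecules at ωB97M-V/def2-TZVP//B3LYP-D3(BJ)/def2-SVP in the gas phase.

Last comes the level of theory, with the structures kept as they are: on the geometries optimised at B3LYP-D3(BJ)/def2-SVP, the saddle point's and those of the minima on both sides, the barrier in electronic energy above the separated molecules in the gas phase comes to 12.2 kcal/mol at B3LYP-D3(BJ)/def2-SVP, 20.0 kcal/mol at B3LYP/6-31G(d), 12.0 kcal/mol at PBE0-D3(BJ)/def2-SVP, 15.7 kcal/mol at ωB97X-D/def2-SVP and 17.5 kcal/mol at ωB97M-V/def2-TZVP.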